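Let us put the step on the board: `CC[C:2]#[C:6][CH2:4][B:3](OC)OC.[CH2:9]=[O:8]>>CC[C:2](=[C:6]=[CH2:4])[CH2:9][O:8][B:3](OC)OC`.

The forecaster pictured a closed ring of six atoms, running through B3, O8, C9, C2, C6 and C4. In that ring the boron should take up the carbonyl oxygen, while C2 should reach for C9 and C4 should let go of the boron. As drawn, from left to right, this step is a propargylboration of an aldehyde, in which the far end of the triple bond takes the carbonyl carbon over a ring of six. Partner A is `CC[C:2]#[C:6][CH2:4][B:3](OC)OC`, which bears C2, B3, C4 and C6, and partner B is `[CH2:9]=[O:8]`, which bears O8 and C9.

Let us read what is drawn before we go on. Boron bears two methoxy groups, C2 bears an ethyl group, and C9 bears only hydrogen. C2-C9 and B3-O8 form, and C4-B3 breaks. In the product, C2, C6 and C4 stand in a row joined by two double bonds, and O8-C9 has dropped from a double to a single bond.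

Now the forecaster's route to a barrier, one group at a time. The forecaster reasoned that the methoxy groups donate into the empty orbital on boron, which would weaken the first contact with oxygen and push the barrier up. The small formaldehyde should keep the barrier down. The ethyl group on C2 should lend a mild help to the attacking carbon. The forecaster reasoned that two molecules joining in one ordered ring would pay an entropic penalty on top of the electronic barrier. The forecaster inferred a free energy barrier from the electronic part and that penalty.

The forecaster turned next to the lengths. The forecaster reasoned that the contact from oxygen to boron is easy to establish, so bonding there should run ahead of the carbon-carbon bonding. The boron-oxygen distance should already be short, and the carbon-carbon distance should remain long. The forecaster concluded that the transition state would be central.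

Now to the calculation, and first its terms: unless something else is named, an energy here is a free energy (low modes after Grimme, 1 atm) at ωB97M-V/def2-TZVP on geometries from B3LYP-D3(BJ)/def2-SVP in the gas phase, and a barrier is counted from the separated molecules. Let us start with the whole step, where the calculation gives a -31.3 kcal/mol reaction energy in free energy (low modes after Grimme, 1 atm) between the separate, relaxed molecules of the two sides at ωB97M-V/def2-TZVP//B3LYP-D3(BJ)/def2-SVP in the gas phase. How high is the climb on the way there? It comes out as a barrier of 18.6 kcal/mol in free energy (low modes after Grimme, 1 atm) above the separated molecules at ωB97M-V/def2-TZVP//B3LYP-D3(BJ)/def2-SVP in the gas phase. The blind forecast of 24.0 kcal/mol for the barrier in free energy (low modes after Grimme, 1 atm) above the separated molecules at ωB97M-V/def2-TZVP//B3LYP-D3(BJ)/def2-SVP in the gas phase lies 5.4 kcal/mol over the calculated value.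

What does each partner pay to reach that geometry, and what comes back when the two meet? The electronic distortion energy of partner B at B3LYP-D3(BJ)/def2-SVP in the gas phase, 5.6 kcal/mol, is smaller than that of partner A, 31.5 kcal/mol. Against those costs stands an electronic interaction energy of -37.8 kcal/mol between the two distorted partners at the transition state at B3LYP-D3(BJ)/def2-SVP in the gas phase.

Next we look at the frontier orbitals of the two partners. Which pairing lies closer? The gap from the HOMO of partner A to the LUMO of partner B at B3LYP-D3(BJ)/def2-SVP, 5.0 eV, is smaller than the gap from the HOMO of partner B to the LUMO of partner A at B3LYP-D3(BJ)/def2-SVP, 8.6 eV.

We need one more convention on the board before we speak of charges and bonds: the charges are IAO charges and the bond orders are of Wiberg's kind, in the IAO basis, at B3LYP-D3(BJ)/def2-SVP. Where does the charge go between the partners? Partner A has taken up 0.09 e of charge at the transition state, and partner B has given up 0.09 e of charge at the transition state.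

Now the geometry. Two lengths frame the new carbon-carbon bond: C2-C9 at 1.52 Å at the product end of the path and C2-C9 at 2.30 Å at the transition state. The forecast of 2.20 Å for C2-C9 is 0.10 Å shorter than the calculated value and counts as a hit. For the boron-oxygen bond the pair is B3-O8 at 1.37 Å at the product end of the path and B3-O8 at 1.62 Å at the transition state. The forecast of 1.70 Å for B3-O8 is 0.08 Å longer than the calculated value and counts as a hit. For the carbon-boron bond we have C4-B3 at 1.60 Å at the reactant end of the path and C4-B3 at 1.72 Å at the transition state.

Lengths alone leave us comparing unlike bonds, so let us go over to bond orders. The other bonds of the ring show a bond order of 2.48 for C2-C6, a bond order of 1.20 for C6-C4 and a bond order of 1.52 for O8-C9. How far has each of the drawn bonds come? C2-C9 has covered 23% of the way to its product bond order, C4-B3 has covered 22% of the way to its product bond order, and B3-O8 has covered 55% of the way to its product bond order. Set side by side, at the transition state, C2-C9 is less advanced than B3-O8, and at the transition state, B3-O8 is further along than C4-B3. On average the three forming and breaking bonds stand at 33% of their change in bond order at the transition state. The blind forecast that the transition state would be central does not hold: this is an early transition state.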